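`[Au+:3]<-1(<-[P:2](C(C)(C)C)(C(C)(C)C)c2c(cccc2)-c2ccccc2)<-[CH:1]#[C:6]1CN[C:4](=[O:5])c1n[nH]nc1C(=O)O`

Next to the metal Au3 sit the phosphorus P2 and the alkyne carbons C1 and C6: `[Au+:3]<-1(<-[P:2](C(C)(C)C)(C(C)(C)C)c2c(cccc2)-c2ccccc2)<-[CH:1]#[C:6]1CN[C:4](=[O:5])c1n[nH]nc1C(=O)O>>[Au:3](<-[P:2](C(C)(C)C)(C(C)(C)C)c1ccccc1-c1ccccc1)/[CH:1]=[C:6]1/[O:5][C:4](=[NH+]C1)c1n[nH]nc1C(=O)O`. The structures and energies were taken from a neural network potential, OrbMol v2. The alkyne bears a methylene group on C6, and that group leads through a nitrogen to the amide carbon C4 with its oxygen O5; beyond C4 lies a triazole ring that carries a carboxylic acid on its neighbouring carbon. The step is the closure of a five-membered ring by an amide oxygen on a gold-bound alkyne. The ligands on Au3 at the start include a biphenylyl di-tert-butylphosphine, and the whole is a cation with one charge, taken without a counterion. By the drawing, C6-O5 forms while Au3-C6 breaks. The new ring holds O5, C4, the nitrogen, the methylene carbon and C6. Outside that ring, C1 carries the gold and joins C6 by a double bond; within it, C4-O5 drops to a single bond, and the ring nitrogen, now joined to C4 by a double bond, bears a hydrogen and the positive charge. The phosphine stays on the gold in both drawings.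

The drawing leaves several matters open. How far has O5 come at the top, and does the gold let go of C6 early or late? What happens to the hold on C1, and how does the angle at that carbon open? How much do the alkyne and the amide change along the way? What does the step cost?

C6-O5 is 2.09 Å at the top and 1.48 Å at the finish. Au3-C6 stands at 2.71 Å at the top, against 2.27 Å at the outset and 2.99 Å at the finish. Au3-C1 goes from 2.26 Å through 2.12 Å at the top to 2.06 Å, and the angle Au3-C1-C6 is 75° at the outset, 104° at the top and 124° at the finish. C1-C6 is 1.22 Å at the outset, 1.25 Å at the top and 1.31 Å at the finish. At the top O5-C4 stands at 1.23 Å; it is 1.21 Å at the outset and 1.28 Å at the finish. OrbMol v2 was fitted to ωB97M-V/def2-TZVPD, and a small network trained at this level on similar steps corrected the electronic energies. The angle P2-Au3-C1 is 174° at the top and 176° at the finish. Gas-phase electronic energy is meant, measured from the starting form, where nothing else is named. The ring forms over a 10.0 kcal/mol barrier in electronic energy. One initial conformer underlies the barrier. The free energy profile gives a barrier of 9.8 kcal/mol in free energy (298 K, one atmosphere, low modes after Grimme). The correction enters the electronic energy only, and the thermal terms are the potential's own. The step ends 1.9 kcal/mol below its start in electronic energy, and the finish faces 11.9 kcal/mol in electronic energy for the reverse step. The free energy of the step at 298 K comes to -0.6 kcal/mol.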